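`Brc1ccc([C:9](=[O:7])[N-:6][N+:8]#[C:5]c2ccccc2)cc1`

A para-bromophenyl group sits on the carbonyl carbon C9 and a phenyl group sits on the carbon C5 in the step `Brc1ccc([C:9](=[O:7])[N-:6][N+:8]#[C:5]c2ccccc2)cc1>>Brc1ccc(-[c:9]2[o:7][c:5](-c3ccccc3)[n:8][n:6]2)cc1`. The step drawn here, read from left to right, is a ring closure of an N-acyl nitrile imine to a 1,3,4-oxadiazole. In the reactant `[O:7]=[C:9]([N-:6][N+:8]#[C:5]c1ccccc1)c1ccc(Br)cc1`, C9 is double-bonded to O7 and single-bonded to N6, and N6 bears the formal negative charge. N6 is bonded to N8, which bears the formal positive charge, and N8 is triple-bonded to C5. The labelled atoms make up an open chain that runs from O7 through C9, N6 and N8 to C5, with O7 at one end and C5 at the other. O7 has C9 as its one neighbour, while C5 has N8 and the phenyl ipso carbon as its two neighbours. The one bond that forms is C5-O7, which joins the two ends of that chain. O7 then has two neighbours, C5 and C9, and C5 has three. The product `Brc1ccc(-[c:9]2[n:6][n:8][c:5](-c3ccccc3)[o:7]2)cc1` contains a five-membered ring of C9, O7, C5, N8 and N6, and each of its two ring carbons carries its aromatic substituent from the reactant. C9-O7 drops to a single bond. N6-C9 rises to a double bond. C5-N8 changes from the triple bond of the reactant to a double bond in the ring. The product as drawn is neutral, with a formal charge on neither N6 nor N8. The geometries are those optimised in the gas phase, and a solvent model enters by single-point energies on them; the barriers told here are electronic energies, all at B3LYP-D3(BJ)/def2-SVP; every barrier is taken from the reactant at its lowest located minimum. In the gas phase this step's barrier is 6.6 kcal/mol; in a conductor-like polarizable continuum model of acetonitrile it is 8.2 kcal/mol; the shift with the change of medium is +1.6 kcal/mol. In the class as counted, 134 steps, the barrier shifts by a median of +1.5 kcal/mol, in eight of ten steps by +0.6 kcal/mol to +1.9 kcal/mol; this step belongs to those counted and lies within that span. Should a further step of the class come up, add 1.5 kcal/mol to its barrier in the gas phase to estimate the one in the conductor-like model of acetonitrile, the margin being 0.9 kcal/mol (so far does the span reach from its median); the margin is on the shift alone, not on how true the continuum model is; the margin of this class is larger than half of its median shift (0.9 kcal/mol against 1.5 kcal/mol): in eight of ten counted steps the barrier shifts the same way, by +0.6 kcal/mol at one end and +1.9 kcal/mol at the other. Worked through for this step, 6.6 kcal/mol plus 1.5 kcal/mol equals 8.1 kcal/mol, while the conductor-like model of acetonitrile gives 8.2 kcal/mol; the two lie 0.1 kcal/mol apart, inside the margin; without the 1.5 kcal/mol of the rule the gap is 1.6 kcal/mol.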